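I start with what is drawn. The reactant is `CC(=O)C(C)(C)C(N)=O`, with labels `C[C:3](=[O:4])[C:2](C)(C)[C:7](N)=O`. C3 is the carbon of a ketone group. It bears a methyl group and the doubly bonded oxygen O4. Next to it stands C2, a carbon with four carbon neighbours: two methyl groups, C3 and C7. C7 is the carbon of a primary amide group, with its own oxygen and an amino group.

The product is `C[C:2](C)=[C:3](C)[O:4][C:7](N)=O`. Here C7 hangs on O4. I list what must happen. C7-O4 forms. C7-C2 breaks. C3-C2 rises to a double bond. C3-O4 drops to a single bond. The reacting atoms C2, C3, O4 and C7 close a ring of four atoms at the transition state. The amide carbon hops from carbon to oxygen across that ring.

What would one expect from the structures alone? The forecaster pictured a lone pair on O4 adding to C7 while the electron pair of the old bond stays on C2. The forecaster reasoned that the amino group makes C7 a poorer target for the oxygen, which should raise the barrier. It reasoned that a shift across four atoms with no catalyst should cost a good deal of energy, and that the oxygen would find C7 hard to reach. The forecaster thought that addition of the oxygen is the easier event and that it would trigger the cleavage, so the new bond should run ahead of the old one. From this lag it expected a region of tetrahedral character at C7 and a path in two stages around a single saddle point. The forecaster judged the two ends of the path to be alike in energy and so expected a transition state near the middle.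

Now I walk the path. I fix my conventions before any number: barriers are counted from the minimum at the reactant end of the path; unless something else is named they are given in electronic energy, in the gas phase, at B3LYP-D3(BJ)/def2-SVP. And for the bonds, the charges are IAO charges and the bond orders are of Wiberg's kind, in the IAO basis.

I stop at a point on the reactant side and look at C7, caught between its two partners. In the calculation, 27% into the stretch of the path in which the bonds change, the electronic energy at B3LYP-D3(BJ)/def2-SVP in the gas phase stands at 47.3 kcal/mol above the minimum at the reactant end of the path; C7-O4 is 2.04 Å long (bond order 0.14), C7-C2 is 1.89 Å long (0.69).

Next I want the top. Where does it lie? I commit to the computed answer: the transition state comes at 57% of the stretch of the path in which the bonds change. On its position, the blind forecast that the transition state would be central holds: judged by how far the bond changes have come, the transition state is central.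

How high is it? The path's own level yields a barrier in electronic energy above the minimum at the reactant end of the path at B3LYP-D3(BJ)/def2-SVP in the gas phase that comes to 66.8 kcal/mol. A second level on the same geometry returns a barrier in electronic energy above the minimum at the reactant end of the path at ωB97M-V/def2-TZVP//B3LYP-D3(BJ)/def2-SVP in the gas phase that comes to 68.3 kcal/mol. Concerning the height, the blind forecast of 42.0 kcal/mol for the barrier in electronic energy above the minimum at the reactant end of the path at B3LYP-D3(BJ)/def2-SVP in the gas phase lies 24.8 kcal/mol under the calculated value.

I go past the top and look at C7 once again, now on the product side. There, 74% into the stretch of the path in which the bonds change, the electronic energy at B3LYP-D3(BJ)/def2-SVP in the gas phase stands at 59.3 kcal/mol above the minimum at the reactant end of the path; C7-O4 is 1.58 Å long (bond order 0.73), C7-C2 is 2.27 Å long (0.13).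

Which of the two bonds at C7 moves at which part of the stretch? For the new bond, C7-O4 is half changed at 58% of the stretch of the path in which the bonds change. For the old bond, C7-C2 is half changed at 49% of that stretch. As to the sequence, the blind forecast that C7-O4 would change before C7-C2 along the path has the numbers leaning against it: they put C7-C2 ahead, though not by enough on every measure for a firm call.

One question is left: how many stages does the path have? The forecast that the path would run in two stages does not hold: along the path the bonds change in one stage.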